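Study note on one step, the reaction as drawn: `C[C:9](C)=[NH+:6][O-:1].C[CH2:2][CH:7]=O>>C[C:9](C)([NH:6][O:1][CH:7]=O)[CH2:2]C`.

The forecaster pictured a single concerted insertion into a carbon-carbon single bond: O1 would attack C7, C7 would release its ethyl group, and C2 would land on C9. Reading the drawing, C7-O1 forms, C9-C2 forms, C2-C7 breaks and C9-N6 drops to a single bond. Partner A is `C[C:9](C)=[NH+:6][O-:1]`, which bears O1, N6 and C9, and partner B is `C[CH2:2][CH:7]=O`, which bears C2 and C7.

The forecaster reasoned that the hard part would be severing a plain carbon-carbon single bond with nothing there to weaken it. It argued that the ethyl fragment would be a poor migrating group, with nothing to support the partial charge or radical character it would carry between C7 and C9. The forecaster thought the two methyl groups on C9 would help neither the approach of C2 nor the charge distribution. It reasoned that only the dipole of partner A and the polarization of the carbonyl would assist. The forecaster concluded that this insertion should cost more than an ordinary cycloaddition.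

The forecaster reasoned that a strong bond breaking and ordinary bonds forming should put the transition state at a central point. It expected C2-C7 to be stretched but still present. It also expected C9-C2 to be only partly made.

Now to the calculation, starting with the overall shape of the path. Along the path the bonds change in one stage.

Geometry next. The carbon-carbon bond that has to go starts with a C2-C7 distance of 1.51 Å at the reactant end of the path and shows a C2-C7 distance of 2.12 Å at the transition state. The forecast of 2.10 Å for C2-C7 came out 0.02 Å too short, which counts as a hit.

Then the new carbon-carbon bond to the ethyl carbon. The path ends with a C9-C2 distance of 1.55 Å at the product end of the path, and the optimised saddle point has a C9-C2 distance of 2.54 Å at the transition state. The forecast of 2.25 Å for C9-C2 came out 0.29 Å too short.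

On to how far each bond has come. By bond order is meant the Wiberg bond order in the IAO basis, by charge the IAO charge, at B3LYP-D3(BJ)/def2-SVP. The transition state carries a C9-C2 bond order of 0.29 at the transition state, a C7-O1 bond order of 0.77 and a C2-C7 bond order of 0.46. C9-C2 has covered 29% of the way to its product bond order, and C7-O1 has covered 64% of the way to its product bond order. C2-C7 has covered 54% of the way to its product bond order. On average the three forming and breaking bonds stand at 49% of their change in bond order, and the calculation assigns a synchronicity of 0.80 at the transition state. On where the saddle point stands along the path, the blind forecast that the transition state would be central holds: the transition state is central.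

Now the orbitals and the charge flow between the partners. The gap from the HOMO of partner A to the LUMO of partner B at B3LYP-D3(BJ)/def2-SVP, 4.9 eV, is smaller than the gap from the HOMO of partner B to the LUMO of partner A at B3LYP-D3(BJ)/def2-SVP, 6.8 eV. Partner A has given up 0.28 e of charge at the transition state, and partner B has taken up 0.28 e of charge at the transition state.

Energies come last. Unless something else is named, an energy here is an electronic energy at ωB97M-V/def2-TZVP on geometries from B3LYP-D3(BJ)/def2-SVP in the gas phase, and a barrier is counted from the complex of the two partners. Across the whole step the calculation has a -20.6 kcal/mol reaction energy in electronic energy between the minima at the two ends of the path at ωB97M-V/def2-TZVP//B3LYP-D3(BJ)/def2-SVP in the gas phase.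

What does it cost to bend each partner into its transition-state shape? The electronic distortion energy of partner A at B3LYP-D3(BJ)/def2-SVP in the gas phase, 26.1 kcal/mol, is smaller than that of partner B, 70.9 kcal/mol. The 26.1 kcal/mol of electronic energy to distort partner A, the 70.9 kcal/mol of electronic energy to distort partner B and the electronic interaction energy of -46.0 kcal/mol between them add up to the barrier of 51.0 kcal/mol in electronic energy above the separated molecules at B3LYP-D3(BJ)/def2-SVP in the gas phase.

Finally the climb from the complex, which comes out as a 67.0 kcal/mol barrier in electronic energy above the complex of the two partners at ωB97M-V/def2-TZVP//B3LYP-D3(BJ)/def2-SVP in the gas phase. The blind forecast of 58.0 kcal/mol for the barrier in electronic energy above the complex of the two partners at ωB97M-V/def2-TZVP//B3LYP-D3(BJ)/def2-SVP in the gas phase came out 9.0 kcal/mol too low.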